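Bonds to be made and broken are read from `C[SiH:4](C)[O:1]/[CH:7]=[CH:3]\[C:8](c1cccc(C#N)c1)=[O:2]>>C[SiH:4](C)[O:2]/[C:8](c1cccc(C#N)c1)=[CH:3]\[CH:7]=[O:1]`: O2-Si4 forms and O1-Si4 breaks. As drawn, from left to right, this step is a 1,5-shift of a silyl group between the two oxygens of a silyl enol ether of a 1,3-dicarbonyl compound. The reactant is an open chain of five heavy atoms, O1, C7, C3, C8 and O2, with the silyl group on one end. Si4 carries two methyl groups and one hydrogen, and these three substituents stay on it through the step; its fourth bond, to O1, is the one that is exchanged. O1 is joined to Si4 and to C7 by single bonds. C7 bears one hydrogen and is double-bonded to C3, which also bears one hydrogen. C3 is joined by a single bond to C8, the carbonyl carbon, and C8 carries the doubly bonded O2 and a phenyl ring. That ring has a cyano group meta to C8, and neither the ring nor the cyano group holds an atom that changes its bonds. As drawn, O1 and C8 stand on the same side of the C3-C7 double bond. O2 is a terminal oxygen with no substituent, and it is the atom that receives Si4. Within the chain, four bonds change order: C8-C3 rises to a double bond, C7-O1 rises to a double bond, O2-C8 drops to a single bond, and C3-C7 drops to a single bond. New in the product are the silyl group on O2, with O2 and C7 on the same side of the C8-C3 double bond, and an aldehyde group at the other end, where C7 keeps its hydrogen and holds O1 as a carbonyl oxygen. Counted from the reactant at its lowest located minimum: electronic energies, gas phase, geometries from B3LYP-D3(BJ)/def2-SVP throughout. -0.8 kcal/mol: by so much this step's barrier moves from B3LYP/def2-SVP, 8.8 kcal/mol, to B3LYP-D3(BJ)/def2-SVP, 8.0 kcal/mol. Its class, 100 steps computed alike, has a median of -0.3 kcal/mol for that change, with eight of ten from -0.9 kcal/mol to +0.4 kcal/mol: this step lies inside that span. A small median move, -0.3 kcal/mol: what counts on a next step of this class computed alike is the allowance, 0.7 kcal/mol around the barrier at B3LYP/def2-SVP with the median added: it held in eight of ten or more of these steps. This step's own sum, 8.5 kcal/mol, misses its barrier at B3LYP-D3(BJ)/def2-SVP by 0.5 kcal/mol: within the allowance; with nothing added the two barriers lie 0.8 kcal/mol apart; this step is itself among the 100 steps counted.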